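`C/[N+:6]([CH2-:2])=[CH:3]/[C:7](C)=O.FC(F)(F)[CH:9]=[CH2:4]`

The forecaster thought C2 would be the electron-rich end of the ylide. It reasoned that the trifluoromethyl group would pull density out of the double bond and leave C4 the electrophilic carbon. I take that thought along and look at the drawing.

As drawn, from left to right, this step is a 1,3-dipolar cycloaddition of an azomethine ylide to an alkene.

Partner A is `[CH2-:2]/[N+:6](C)=[CH:3]\[C:7](C)=O`, which bears C2, C3, N6 and C7, and partner B is `[CH2:4]=[CH:9]C(F)(F)F`, which bears C4 and C9.

I read off the atoms one at a time. N6 carries a methyl group and a formal positive charge. C2 is a methylene end with a formal negative charge. C3 stands on the other side of N6, double-bonded to it, and bears the acetyl group through C7. In partner B, C4 is the terminal methylene and C9 bears the trifluoromethyl group. The product holds a five-membered ring with nitrogen in it. Now I count the changes. Two bonds form, C2-C4 and C3-C9. C9-C4 drops to a single bond, and so does C3-N6. That much is fixed by the drawing.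

Now the rest of the forecast. The forecaster expected C2-C4 to be the shorter of the two forming bonds at the transition state. It reasoned that C3 and C9 would stay further apart because of the substituents on both carbons. It argued that the acetyl group should also make C3 less nucleophilic. The forecaster guessed a figure for each of the two lengths. The forecaster concluded that the transition state would be early because both bonds should remain long and the closing of the ring should be exothermic. The forecaster judged that the barrier above the preformed complex should be low.

I add nothing of my own to that. I go to the calculation, one question at a time, and I settle each before the next.

How far apart are the forming carbons at the saddle point? The optimised structure has a C2-C4 distance of 2.24 Å at the transition state. The forecast of 2.20 Å for C2-C4 is 0.04 Å shorter than the calculated value and counts as a hit. At the acetyl-bearing carbon the saddle point has a C3-C9 distance of 2.57 Å. The forecast of 2.60 Å for C3-C9 is 0.03 Å longer than the calculated value and counts as a hit.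

I need a scale for those lengths. The finished ring supplies one, with a C2-C4 distance of 1.53 Å at the product end of the path and a C3-C9 distance of 1.56 Å.

Distance is one gauge. Bond order is another, and I want it next. By bond order is meant the Wiberg bond order in the IAO basis, by charge the IAO charge, at B3LYP-D3(BJ)/def2-SVP. At the saddle point I read a C2-C4 bond order of 0.34 at the transition state and a C3-C9 bond order of 0.22. The old framework comes in with a C9-C4 bond order of 1.59, a C3-C7 bond order of 1.14 and a C2-N6 bond order of 1.36. How far has each forming bond come? C2-C4 has made 33% of its change in bond order, and C3-C9 has made 22% of its change in bond order. The two forming bonds have made 28% of their change in bond order on average. The pair has a synchronicity of 0.80 at the transition state. The path has a single stage. The blind forecast that the transition state would be early holds: the saddle point is early.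

That settles the geometry. Now I turn to energy. Barriers are counted from the complex of the two partners; unless something else is named they are given in electronic energy with zero-point energy, in the gas phase, at PBE0-D3(BJ)/def2-TZVP//B3LYP-D3(BJ)/def2-SVP. The path computed for this step runs through the exo saddle point, though the endo one is lower in energy.

The frontier orbitals of the two molecules come up here, four levels in all. On one side stand the HOMO of partner A at -5.2 eV at B3LYP-D3(BJ)/def2-SVP and the LUMO of partner A at -1.3 eV at B3LYP-D3(BJ)/def2-SVP. On the other side stand the HOMO of partner B at -8.4 eV at B3LYP-D3(BJ)/def2-SVP and the LUMO of partner B at -0.9 eV at B3LYP-D3(BJ)/def2-SVP. Which orbital pair lies closer? The gap from the HOMO of partner A to the LUMO of partner B at B3LYP-D3(BJ)/def2-SVP, 4.3 eV, is smaller than the gap from the HOMO of partner B to the LUMO of partner A at B3LYP-D3(BJ)/def2-SVP, 7.1 eV.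

What does it cost to bend both molecules into shape? The electronic distortion energy of partner B at B3LYP-D3(BJ)/def2-SVP in the gas phase, 7.9 kcal/mol, is smaller than that of partner A, 9.5 kcal/mol. What does their contact bring at that point? The calculation has an electronic interaction energy of -19.0 kcal/mol between the two distorted partners at the transition state at B3LYP-D3(BJ)/def2-SVP in the gas phase.

And the step as a whole, from one end of the path to the other? It comes to a -43.8 kcal/mol reaction energy in electronic energy with zero-point energy between the minima at the two ends of the path at PBE0-D3(BJ)/def2-TZVP//B3LYP-D3(BJ)/def2-SVP in the gas phase.

One number remains, the height of the pass. I take it across the levels, step by step. The barrier in electronic energy with zero-point energy above the complex of the two partners in the gas phase, always with the saddle point and the minima on both sides as optimised at B3LYP-D3(BJ)/def2-SVP, comes to 8.2 kcal/mol at B3LYP-D3(BJ)/def2-SVP, 11.0 kcal/mol at B3LYP/6-31G(d), 6.4 kcal/mol at PBE0-D3(BJ)/def2-SVP, 10.7 kcal/mol at ωB97X-D/6-311+G(d,p) and 7.8 kcal/mol at PBE0-D3(BJ)/def2-TZVP. The blind forecast of 11.0 kcal/mol for the barrier in electronic energy with zero-point energy above the complex of the two partners at PBE0-D3(BJ)/def2-TZVP//B3LYP-D3(BJ)/def2-SVP in the gas phase lies 3.2 kcal/mol over the calculated value.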